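What can I read off this step from its two sides, atom by atom?

Start at the reacting atoms of `COc1ccccc1C[C:8]#[CH:1].C[S:5][OH:2]>>COc1ccccc1C/[CH:8]=[CH:1]/[S@@:5](C)=[O:2]`. On the left stands the terminal alkyne `[CH:1]#[C:8]Cc1ccccc1OC`: C1 is its end carbon and carries one hydrogen, and a methylene group joins C8 to a benzene ring, where the ring carbon next to the point of attachment bears a methoxy group. Beside it stands `C[S:5][OH:2]`, in which S5 bears a methyl group and O2 bears H2, the one hydrogen on oxygen.

The step drawn here, read from left to right, is a syn addition of a sulfenic acid to an alkyne over five centres, giving the vinyl sulfoxide.

On the right stands a single molecule, `COc1ccccc1C/[CH:8]=[CH:1]/[S@@:5](C)=[O:2]`. Two bonds are new there: C8-H2 and C1-S5. One bond is gone: O2-H2. The former H2 now sits on C8, the carbon that bears the methylene group, and S5 is attached to C1, the former end of the alkyne. The triple bond C8-C1 of the alkyne is drawn as a double bond in the product, and the link between S5 and O2, single in the acid, is drawn double. The drawing places the methylene group and S5 on opposite sides of that carbon-carbon double bond, and it gives S5 one definite configuration as a stereocentre.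

For both reaction energies the reactant side's energy is taken off the product side's: a difference between the separate, relaxed molecules of the two sides; in this class two molecules become one; energies, geometries and harmonic frequencies alike come from B3LYP-D3(BJ)/def2-SVP, gas phase; free energies are for ideal gases at 298.15 K, each species at 1 atm. A correction of +15.1 kcal/mol leads from this step's reaction energy of -27.7 kcal/mol in electronic energy to -12.6 kcal/mol in free energy. By itself the entropy term is +13.0 kcal/mol: of two molecules' translation and rotation only one molecule's is left in the product; beside the entropy term stands +2.1 kcal/mol of zero-point energy and thermal enthalpy. Over 22,021 computed steps of every class in which two molecules become one (up to 28 non-hydrogen atoms), the corrections have their median at +18.1 kcal/mol; +16.1 kcal/mol to +19.7 kcal/mol holds four in five; for a step whose class is not counted, that gives: electronic reaction energy plus 18.1 kcal/mol, margin 2.0 kcal/mol. That count is mostly of cycloadditions, though, and a whole class of any kind can lie outside its margin, often at about 15 kcal/mol. The 289 steps counted for this class have their median correction at +15.2 kcal/mol, and four in five of the corrections lie between +14.0 kcal/mol and +16.5 kcal/mol; this step's own correction lies inside that range. Knowing the class sharpens the estimate: add 15.2 kcal/mol to the electronic reaction energy of a further step to reach the one in free energy, margin 1.3 kcal/mol (how far that range reaches from its median); such a margin covers the correction alone and says nothing of how accurate either reaction energy is. On this step, by the count of molecules alone, -27.7 kcal/mol plus 18.1 kcal/mol gives -9.6 kcal/mol, 3.0 kcal/mol from the computed -12.6 kcal/mol: outside the count's margin of 2.0 kcal/mol. With the class known, -27.7 kcal/mol plus 15.2 kcal/mol comes to -12.5 kcal/mol, which leaves 0.1 kcal/mol to the computed -12.6 kcal/mol, inside the class's margin of 1.3 kcal/mol; here the class's rule comes nearer.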